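`C=C/[CH:7]=[C:9](/[C:6](=C)O)[NH2:2]`

Student: How does the hydroxyvinyl group get from C9 to C7 in this molecule, and how high is the hill it has to cross?

Let us begin with what the drawing shows. The reactant is `C=C/[CH:7]=[C:9](/[C:6](=C)O)[NH2:2]`. C9 carries the amino nitrogen N2 and also C6, the carbon of the hydroxyvinyl group, which bears a hydroxyl group and a terminal methylene end. C9 is joined by a double bond to C7, and C7 bears one hydrogen and a vinyl group. The product is `C=C[CH:7]([C:6](=C)O)[C-:9]=[NH2+:2]`. Comparing the two drawings, C6-C7 forms and C6-C9 breaks. In the product C7 is a saturated carbon holding the vinyl group, the hydroxyvinyl group, its hydrogen and C9. C9 is drawn with a negative formal charge and N2 with a positive one. Three of the labelled atoms, C6, C7 and C9, make up a ring at the transition state, and N2 stands outside that ring.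

What would one say from the structures alone? The forecaster reasoned that the step turns a conjugated triene into a carbene and should therefore cost a great deal of energy. It reasoned that the reverse migration should be easy, so that the barrier should stand just above the energy of the product. The forecaster concluded that the transition state would be late. It pictured the migrating carbon bridging its two neighbours in a single geometry, and it thought that neither bond would clearly go in front. One would then expect a path in one stage with the two bonds changing together.

Now we walk along the path. Two conventions are needed: barriers are counted from the minimum at the reactant end of the path; unless something else is named they are given in electronic energy, in the gas phase, at B3LYP-D3(BJ)/def2-SVP. Further, by bond order is meant the Wiberg bond order in the IAO basis.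

Look at the three-membered ring in the middle of the stretch, and hold the two bonds to C6 side by side. 50% into the stretch of the path in which the bonds change, the electronic energy at B3LYP-D3(BJ)/def2-SVP in the gas phase stands at 70.8 kcal/mol above the minimum at the reactant end of the path; C6-C7 is 1.72 Å long (bond order 0.57), C6-C9 is 1.59 Å long (0.76).

Where is the top? The transition state lies at 60% of the stretch of the path in which the bonds change. On its position, the blind forecast that the transition state would be late does not hold: judged by how far the bond changes have come, the transition state is central.

The height of that top comes out in the calculation as a 72.1 kcal/mol barrier in electronic energy above the minimum at the reactant end of the path at B3LYP-D3(BJ)/def2-SVP in the gas phase. A single-point energy on the same geometry yields a 71.2 kcal/mol barrier in electronic energy above the minimum at the reactant end of the path at ωB97M-V/def2-TZVP//B3LYP-D3(BJ)/def2-SVP in the gas phase. The blind forecast of 55.0 kcal/mol for the barrier in electronic energy above the minimum at the reactant end of the path at B3LYP-D3(BJ)/def2-SVP in the gas phase was 17.1 kcal/mol too low.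

Past the top, keep watching the same two bonds, in particular the link of C6 to its old partner. 74% into the stretch of the path in which the bonds change, the electronic energy at B3LYP-D3(BJ)/def2-SVP in the gas phase stands at 69.4 kcal/mol above the minimum at the reactant end of the path; C6-C7 is 1.58 Å long (bond order 0.83), C6-C9 is 1.85 Å long (0.35).

Now the sequence of the two bonds. C6-C7 reaches half of its change at 44% of the stretch of the path in which the bonds change, and C6-C9 reaches half of its change at 64% of that stretch. The blind forecast that the two bonds would change together along the path does not hold: along the path C6-C9 lags behind C6-C7.

What remains is the shape of the path as a whole: the forecast that the path would run in one stage holds: the path has a single stage.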